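The bonds to be made and broken are read from `c1cc(F)nc(-c2nn(CC(=O)N(C[CH:5]=[CH2:9])c3n(C4CCCCC4)nc(C)[c:1]3)nn2)c1>>c1(-c2nnn(CC(=O)N3c4[c:1]([CH2:9][CH:5]C3)c(C)nn4C3CCCCC3)n2)cccc(n1)F`. One bond forms, C9-C1, and none is drawn as breaking. C9-C5 falls to a single bond. The radical centre is C1 in the reactant and C5 in the product.

This is a six-membered ring closure by an aryl radical onto an allyl group.

Which groups stand on or next to the reacting atoms? C1 is a carbon of the five-membered ring with two nitrogens, and it carries no hydrogen. One of its ring neighbours bears the methyl group. The other bears the amide nitrogen. That nitrogen holds the allyl group through a methylene group attached to C5, and C9 is the terminal methylene group of the allyl unit.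

How close are C9 and C1 at the saddle point, and how far has C9-C5 stretched there? The computed structure has a C9-C1 length of 2.32 Å in the transition state, beside C9-C5 measuring 1.35 Å at the saddle point. For comparison, the same double bond of the allyl group shows a C9-C5 separation of 1.32 Å at the path's reactant end and C9-C5 at 1.50 Å in the path's last minimum. The new bond measures C9-C1 at 1.50 Å in the path's last minimum.

How high does the barrier lie, and where does the step finish? For the energies, barriers count from the path's first minimum, as gas-phase electronic energy. A neural network potential named OrbMol v2 gave coordinates and energies. The ring closure has a barrier of 6.4 kcal/mol. The step comes with a -41.4 kcal/mol reaction energy, between the two end minima. The barrier belongs to one starting conformer. The potential approximates ωB97M-V with def2-TZVPD.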